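`Cc1noc(C)c1CSC[C:5](c1c(C)[nH]c2ccccc12)=[O:6].[IrH+:3]<-1<-2<-3<-4<-5(<-[c]6(C)[c]4(C)[c-]3([c]1([c]62C)C)C)[N:1](CC[NH2:7]5)S(=O)(C)=O`

We begin with the organic partner, a ketone whose carbon C5 is bonded to O6, to a methylindole ring and to a methylene that leads through sulfur to a further methylene on a dimethylisoxazole ring; it is bonded to no metal atom and sits beside an iridium hydride complex: `Cc1noc(C)c1CSC[C:5](c1c(C)[nH]c2ccccc12)=[O:6].[IrH+:3]<-1<-2<-3<-4<-5(<-[c]6(C)[c]4(C)[c-]3([c]1([c]62C)C)C)[N:1](CC[NH2:7]5)S(=O)(C)=O>>Cc1noc(C)c1CSC[C@@H:5](c1c(C)[nH]c2ccccc12)[OH:6].[Ir+:3]<-1<-2<-3<-45([NH:7]CC[N:1]5S(=O)(=O)C)<-[c]5(C)[c]4(C)[c-]1([c]3([c]52C)C)C`.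

Both energies and geometries rest on a neural network potential, OrbMol v2. By the drawing, C5-H3 and O6-H7 form, and Ir3-H3 and N7-H7 break. The change drawn is a transfer of two hydrogens, one from iridium and one from nitrogen, to a carbonyl group. In the starting complex Ir3 bears pentamethylcyclopentadienyl and a mesylated ethylenediamine. Ir3 also holds H3, N7 holds H7, and the mesyl group sits on N1. The whole is neutral, as the charges drawn on the metal and on its ring cancel. The two drawn molecules form one complex at the start and at the end.

The forecaster saw the drawing, the kind of step, the method and a note on the starting form, but no number. The forecaster took the metal for a saturated hydride held firmly by its ring ligand and chelating diamine, and judged that the mesyl group drew electron density away, weakening H3 as a hydride donor while readying the metal to accept electrons from N7 afterwards. It reckoned that H7 was acidic enough to hydrogen bond to O6, making the start a pre-organized contact pair and the barrier from it a little larger. It took the carbonyl for a poor acceptor, as the electron-rich indole ring donated strongly into it, and weighed the bulk of the neighbouring methyl and methylene against a mild pull from sulfur and some attractive stacking with the ring ligand. It settled on a moderate barrier, with hydride transfer leading and proton transfer following in one concerted but asynchronous event. As the carbonyl resisted reduction, it placed the saddle point somewhat late. It called the step uphill, as the product lost the indole-carbonyl conjugation and left an unsaturated amido metal centre, only partly repaid by a hydrogen bond from the new hydroxyl to N7.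

Now we turn to the calculation. OrbMol v2 was fitted to ωB97M-V/def2-TZVPD; a small network trained at that level on similar steps corrected the electronic energies. Zero-point energy is missing from the electronic energies, while a hydrogen moves in this step. Barriers count from the starting form, in gas-phase electronic energy. On our board we now write a 21.4 kcal/mol barrier. The start is one located arrangement of the partners, in one conformer, which need not be the lowest. The guess for the barrier, 11.0 kcal/mol, was 10.4 kcal/mol too low. The second minimum sits 11.2 kcal/mol above the first. Beside it we note a return barrier of 10.2 kcal/mol. The forecast of 6.0 kcal/mol for end minus start lay 5.2 kcal/mol too low.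

The aromatic ring on C5 faces the ring ligand of Ir3, and the opposite arrangement was not computed. Where does H3 go? In the first minimum Ir3-H3 is 1.58 Å, at the transition state 1.89 Å. The guess for Ir3-H3 at the saddle, 1.74 Å, turned out 0.15 Å too short. At the saddle point C5-H3 is 1.22 Å, in the second minimum 1.10 Å. On C5-H3 at the saddle the forecaster offered 1.55 Å, which is 0.33 Å too long. At the transition state the hydride lies nearer to carbon than to the metal but still bridges both, and the proton is on the move. At the saddle point the angle Ir3-H3-C5 comes to 155°.

And what of H7? In the first minimum N7-H7 is 1.02 Å, at the saddle point 1.18 Å. The angle N7-H7-O6 measures 167° in the transition structure. No length is given for O6-H7 in the transition state, where the method is less sure. In the second minimum O6-H7 comes to 0.98 Å.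

We finish with the remaining bonds on our board. O6-C5 is 1.23 Å in the first minimum, 1.34 Å at the saddle and 1.42 Å in the second minimum. Ir3-N7 stands at 2.09 Å at the transition state, against 2.15 Å in the first minimum and 1.99 Å in the second minimum. Ir3-N1 passes from 2.14 Å in the first minimum to 2.08 Å at the saddle point and to 2.01 Å in the second minimum.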